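`[RhH2+:4]<-1<-2(<-[CH2:5]=[CH:6]2COc2ccc(cc2C(c2cccnc2)=O)Cl)(<-[OH]C)<-[P:1](CC[P:3]1(C(C)C)C(C)C)(C(C)C)C(C)C>>[RhH+:4]<-1(<-[P:3](C(C)C)(C(C)C)CC[P:1]1(C(C)C)C(C)C)([C@@H:6](COc1c(C(=O)c2cnccc2)cc(Cl)cc1)[CH3:5])<-[OH]C`

The walk begins at the chlorine on the benzene ring. The same ring bears a ketone, whose far side is a pyridine ring, and an ether oxygen on a neighbouring carbon. From that oxygen a methylene leads to C6, which carries C5 as the terminal carbon of the alkene. Both alkene carbons lend electrons to Rh4 as one side-on hold. Structures and energies are those of OrbMol v2, which is a neural network potential. The ligands on Rh4 at the start include bis(diisopropylphosphino)ethane and methanol. Rh4 also carries H4 and another hydrogen as hydrides. The complex bears a single positive charge overall, and the counterion was left out. In the end drawing, C6 is bonded to Rh4, C5 has become a methyl group bearing the former H4, and the other hydride stays on the metal. The step is an insertion of an alkene into one rhodium-hydrogen bond of a cationic dihydride. C5-H4 forms while Rh4-H4 and Rh4-C5 turn into an agostic contact. The ketone, the pyridine ring and the chlorine stand apart from the change as spectators.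

Three questions remain open. How does the alkene face H4 before anything moves? The alkene starts lined up with the bond from Rh4 to H4, so no turn is in the barrier. How many arrangements around the metal enter the calculation? One arrangement of the ligands was computed. What remains between the metal and the new bond at the end? The drawing omits it, but at the end H4 and C5 are still held by Rh4, an agostic contact.

Now the shape at the three points, beginning with the atoms that move. At the transition state Rh4-H4 reads 1.61 Å; it is 1.57 Å in the reactant form and 1.85 Å in the product form. Rh4-C5 runs from 2.24 Å in the reactant form to 2.23 Å in the transition state and to 2.32 Å in the product form. C6-C5 runs from 1.38 Å in the reactant form to 1.42 Å at the transition state and to 1.50 Å in the product form. Rh4-C6 is 2.15 Å in the transition structure and 2.06 Å in the product form. In the reactant form the angle C6-Rh4-H4 is about 100°, at the transition state about 85°, in the product form 70°. The phosphorus atoms answer on the far side of the metal. In the reactant form Rh4-P3 is 2.40 Å, at the saddle point 2.35 Å, in the product form 2.25 Å. Rh4-P1 measures 2.32 Å at the saddle, against 2.29 Å in the reactant form and 2.37 Å in the product form. In the product form C5-H4 stands at 1.19 Å. The saddle-point length of C5-H4 is left out, as the method fixes it less well.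

The energies come last. OrbMol v2 approximates ωB97M-V/def2-TZVPD, and a small network taught at this level on similar steps corrected the electronic energies. Zero-point energy is not part of the electronic energies, while a hydrogen moves in this step. Counting starts at the starting form, with gas-phase electronic energy. The insertion has a 2.5 kcal/mol barrier. One starting conformer stands behind the barrier. The end lies 3.1 kcal/mol below the start. The same profile gives 5.6 kcal/mol for the reverse step. One barrier of the step, forward or back, is near the error of the method.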